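How far does the barrier of this step differ from level to level: `CC[N+:9](=[CH2:2])[O-:3].C[C:7](C(F)(F)F)=[CH2:8]>>CC[N:9]1[CH2:2][C@:7](C)(C(F)(F)F)[CH2:8][O:3]1`?

Two bonds have to be made, C2-C7 and O3-C8, and no bond has to be broken outright. C2-N9 drops to a single bond, and C7-C8 drops to a single bond. N9 carries the ethyl group and a formal positive charge, O3 carries a formal negative charge, and C2 is a methylene end. On the alkene, C7 bears the methyl group and the trifluoromethyl group, and C8 is the other methylene end. Both formal charges are gone in the drawn product, where N9, C2, C7, C8 and O3 make a ring of five atoms.

The step drawn here, read from left to right, is a 1,3-dipolar cycloaddition of a nitrone to an alkene.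

At the saddle point the reacting atoms form a ring of five atoms, and its shape is endo, the reference group being the methyl group. That saddle point and the minima on both sides were optimised at B3LYP-D3(BJ)/def2-SVP. The levels B3LYP-D3(BJ)/def2-TZVP and ωB97X-D/def2-TZVP are single points on those geometries.

What happens to the barrier when the basis set changes under the same functional? What happens when functional and basis set both differ from those of the geometry? The setting, unless another is named: electronic energy, B3LYP-D3(BJ)/def2-SVP, the gas phase, with a barrier measured from the separated molecules.

Within one functional, going from B3LYP-D3(BJ)/def2-SVP to B3LYP-D3(BJ)/def2-TZVP//B3LYP-D3(BJ)/def2-SVP, in electronic energy in the gas phase, raises the barrier, counted from the separated molecules, by 6.0 kcal/mol. Across to the other functional, going from B3LYP-D3(BJ)/def2-SVP to ωB97X-D/def2-TZVP//B3LYP-D3(BJ)/def2-SVP, in electronic energy in the gas phase, raises the barrier, counted from the separated molecules, by 7.8 kcal/mol.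

The barrier itself, taken in the same order, comes out in the calculation as a 6.4 kcal/mol barrier at B3LYP-D3(BJ)/def2-SVP in the gas phase, in electronic energy, above the separated molecules. Next stands a 12.4 kcal/mol barrier at B3LYP-D3(BJ)/def2-TZVP//B3LYP-D3(BJ)/def2-SVP in the gas phase, in electronic energy, above the separated molecules. Computed on the same structures, the third value is a 14.2 kcal/mol barrier at ωB97X-D/def2-TZVP//B3LYP-D3(BJ)/def2-SVP in the gas phase, in electronic energy, above the separated molecules.

What is the energy of the product relative to the reactants? The calculation puts the step at a -31.1 kcal/mol reaction energy at B3LYP-D3(BJ)/def2-SVP in the gas phase, in electronic energy, between the separate, relaxed molecules of the two sides. Next comes a -22.9 kcal/mol reaction energy at B3LYP-D3(BJ)/def2-TZVP//B3LYP-D3(BJ)/def2-SVP in the gas phase, in electronic energy, between the separate, relaxed molecules of the two sides. The same structures give, as the third value, a -30.9 kcal/mol reaction energy at ωB97X-D/def2-TZVP//B3LYP-D3(BJ)/def2-SVP in the gas phase, in electronic energy, between the separate, relaxed molecules of the two sides.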